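`C/[N+:8]([O-:1])=[CH:6]/C1CC1.C[C:5]#[CH:4]`

Two new bonds have to be made, C6-C4 and O1-C5, in `C/[N+:8]([O-:1])=[CH:6]/C1CC1.C[C:5]#[CH:4]>>C[N:8]1[O:1][C:5](C)=[CH:4][C@H:6]1C1CC1`.

The step drawn here, read from left to right, is a 1,3-dipolar cycloaddition of a nitrone to an alkyne.

What is the first molecule? It is the nitrone `C/[N+:8]([O-:1])=[CH:6]/C1CC1`. N8 carries a formal positive charge, a methyl group, a double bond to C6 and a single bond to O1, and O1 carries the formal negative charge. C6 bears one hydrogen and a cyclopropyl group, a three-membered carbon ring attached to C6 by a single bond.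

What is the second molecule? It is propyne, `C[C:5]#[CH:4]`, a terminal alkyne with a triple bond between C4 and C5. C4 bears one hydrogen and C5 bears a methyl group.

Which atoms meet? The two ends of the nitrone, C6 and O1, meet the two carbons of the alkyne. As drawn, C6 bonds to C4, the carbon with the hydrogen, and O1 bonds to C5, the carbon with the methyl group. At the saddle point the reacting atoms C4, C5, C6, N8 and O1 form a ring of five atoms.

What happens to the bonds already there? C6-N8 drops to a single bond. C4-C5 drops to a double bond. N8-O1 is drawn as a single bond on both sides of the arrow.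

What is new in the product? It is `C[C:5]1=[CH:4][C@@H:6](C2CC2)[N:8](C)[O:1]1`, a neutral five-membered ring with N8 and O1 adjacent. The formal charges are gone, and C6 is now a stereocentre, drawn as one configuration.

On geometries from B3LYP-D3(BJ)/def2-SVP throughout: electronic energies in the gas phase, with barriers from the separated molecules.

The barrier of this step: 16.4 kcal/mol at B3LYP/def2-SVP; 9.5 kcal/mol at B3LYP-D3(BJ)/def2-SVP; the move, -6.9 kcal/mol.

The class's own record, 194 steps computed alike: a median move of -7.7 kcal/mol, eight of ten from -9.1 kcal/mol to -6.1 kcal/mol: this step lies inside that span.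

In eight of ten or more of these steps the class's median, added to the barrier at B3LYP/def2-SVP, gave the barrier at B3LYP-D3(BJ)/def2-SVP to within 1.6 kcal/mol: on a next step of the class computed alike allow for that much.

For this step the sum is 8.7 kcal/mol and the barrier at B3LYP-D3(BJ)/def2-SVP 9.5 kcal/mol: 0.8 kcal/mol apart, within the allowance.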